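The alkyne `CC(C)(Br)[C:7]#[CH:1]` has a hydrogen on its end carbon C1, and its inner carbon C7 carries a carbon bearing two methyl groups and a bromine. The carbene `[F:8][C:9][F:3]` is one carbon, C9, carrying two fluorines, F8 and F3. The reaction as drawn is `[F:8][C:9][F:3].CC(C)(Br)[C:7]#[CH:1]>>CC(C)(Br)[C:7]1=[CH:1][C@:9]1([F:8])[F:3]`. As drawn, from left to right, this step is an addition of a singlet carbene to an alkyne (a cyclopropene forms).

Both new bonds run from C9 to the two alkyne carbons: C9-C1 forms at the hydrogen-bearing end, and C9-C7 forms at the end attached to the bromine-bearing carbon. C1-C7, a triple bond in the alkyne, is drawn as a double bond in the product `CC(C)(Br)[C:7]1=[CH:1][C@:9]1([F:8])[F:3]`, where it is one edge of a three-membered ring of C1, C7 and C9.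

No structure was relaxed in a solvent model: each such model acts on the gas-phase geometries as they are; each barrier stands above the separated molecules; all barriers rest on electronic energies from B3LYP-D3(BJ)/def2-SVP. From the gas phase to a conductor-like polarizable continuum model of toluene this step's barrier goes from 6.1 kcal/mol to 7.0 kcal/mol; that makes a shift of +0.9 kcal/mol. Taking the 101 counted steps of the class together, the median shift of the barrier is +0.7 kcal/mol; eight of ten lie between +0.5 kcal/mol and +1.0 kcal/mol; this step is one of the counted; it lies within that span. With a further step of the class in view, the estimate of the barrier in the conductor-like model of toluene is the value in the gas phase plus 0.7 kcal/mol, the margin being 0.3 kcal/mol, the farthest that the span runs from its median; the margin tells how well the one medium's barrier can stand in for the other's, nothing on the continuum model's accuracy. For the step at hand, 6.1 kcal/mol plus 0.7 kcal/mol gives 6.8 kcal/mol, and the calculation in the conductor-like model of toluene has 7.0 kcal/mol, and that leaves 0.2 kcal/mol, inside the margin; the barrier in the gas phase, left as it is, lies 0.9 kcal/mol from the value computed in the conductor-like model of toluene.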